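`CCCCC[S@@H+:5][SiH2-:4]`

Si4-H5 has to form and S5-H5 has to break in `CCCCC[S@@H+:5][SiH2-:4]>>CCCCC[S:5][SiH3:4]`. The step drawn here, read from left to right, is a shift of a hydrogen from sulfur to silicon in the Lewis adduct of a silylene with a single thiol molecule, the second half of the insertion into the S-H bond, computed in the gas phase. Take nothing on trust: count the atoms. On the left, S5 carries the pentyl chain, H5 and Si4, three bonds in all, and bears a formal positive charge; Si4 carries S5 and two hydrogens of its own, three bonds again, and bears a formal negative charge. On the right, S5 carries the pentyl chain and Si4, two bonds, and Si4 carries S5, its two hydrogens and the former H5, four bonds; neither atom bears a formal charge. The five carbons of the chain stand alike on both sides of the arrow, and the one atom that changes its partner is H5. The drawing holds no energies and no distances, and those have to come from the calculation. Two conventions govern every number below. The level is B3LYP-D3(BJ)/def2-SVP in the gas phase, the energies are given in electronic energy and a barrier is counted from the minimum at the reactant end of the path, unless something else is named. The bond orders are of Wiberg's kind, in the IAO basis. The path has a single stage.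

Begin with H5 itself. How far does H5 stand from Si4, and what bond order does S5-H5 have at a point on the climb? 11% of the way along the stretch of the path in which the bonds change, the electronic energy at B3LYP-D3(BJ)/def2-SVP in the gas phase lies 9.8 kcal/mol above the minimum at the reactant end of the path; Si4-H5 measures 2.18 Å (bond order 0.09), S5-H5 measures 1.37 Å (0.89).

H5 remains the atom to watch, between S5 and Si4. Where does the transition state lie? The transition state lies at 59% of the stretch of the path in which the bonds change. How much of their change have Si4-H5 and S5-H5 made at that saddle point? The two forming and breaking bonds have made 56% of their change in bond order at the transition state, on average: by that measure (under 40% early, over 60% late) it is central; where it lies on the way, in per cent of the stretch, is another measure. How high does H5 have to go to get across? The calculation gives a barrier of 14.7 kcal/mol in electronic energy above the minimum at the reactant end of the path at B3LYP-D3(BJ)/def2-SVP in the gas phase. Beside it stands a barrier of 18.8 kcal/mol in electronic energy above the minimum at the reactant end of the path at ωB97M-V/def2-TZVP//B3LYP-D3(BJ)/def2-SVP in the gas phase.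

Turn again to S5-H5 and Si4-H5. On the far side of the transition state, what lengths and bond orders do they have? 72% of the way along the stretch of the path in which the bonds change, the electronic energy at B3LYP-D3(BJ)/def2-SVP in the gas phase lies 13.9 kcal/mol above the minimum at the reactant end of the path; Si4-H5 measures 1.58 Å (bond order 0.68), S5-H5 measures 1.75 Å (0.30). The point at 72% of that stretch is not the path's end: its energy stands 57.5 kcal/mol above the minimum at the product end of the path. The calculation finds a reaction energy that comes to -43.6 kcal/mol in electronic energy between the minima at the two ends of the path at B3LYP-D3(BJ)/def2-SVP in the gas phase.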